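`C[S:7][O:3][C@H:9](C)[C:5]#[C:8]C(F)F`

Study note, for later. The ring to keep in view at the saddle point has five atoms: S7, O3, C9, C5 and C8. The step as drawn is `C[S:7][O:3][C@H:9](C)[C:5]#[C:8]C(F)F>>C[S@:7](=[O:3])[C:8](C(F)F)=[C:5]=[CH:9]C`. The step drawn here, read from left to right, is a [2,3]-sigmatropic rearrangement of a propargylic sulfenate to an allenyl sulfoxide.

Read the two sides. On the left, S7 carries a methyl group and is bonded to O3, O3 to C9, and C9 to C5. C9 also carries a methyl group, C5 and C8 share a triple bond, and C8 carries the difluoromethyl group. On the right, S7 stands on C8, O3 is bonded to S7 alone, and C8, C5 and C9 form an allene chain. So C8-S7 forms and C9-O3 breaks. C5-C9 rises to a double bond, and so does O3-S7.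

The saddle point and the minima on both sides were optimised at B3LYP-D3(BJ)/def2-SVP, and every other level is a single point on those structures. Open questions for me: what does each of the other levels do to the barrier, how high is the barrier at each, and what becomes of the reaction energy? Here the level is B3LYP-D3(BJ)/def2-SVP in the gas phase, energies are told in electronic energy and a barrier is measured from the reactant at its lowest located minimum, save where something else is named.

First, the same basis set: with B3LYP-D3(BJ)/def2-SVP as the reference, B3LYP/def2-SVP//B3LYP-D3(BJ)/def2-SVP gives a barrier, counted from the reactant at its lowest located minimum, that is 2.7 kcal/mol higher, in electronic energy in the gas phase. Next, the same functional on a second basis set: with B3LYP-D3(BJ)/def2-SVP as the reference, B3LYP-D3(BJ)/def2-TZVP//B3LYP-D3(BJ)/def2-SVP gives a barrier, counted from the reactant at its lowest located minimum, that is 5.1 kcal/mol lower, in electronic energy in the gas phase. Now a different functional and a different basis set at once: with B3LYP-D3(BJ)/def2-SVP as the reference, M06-2X/6-31G(d)//B3LYP-D3(BJ)/def2-SVP gives a barrier, counted from the reactant at its lowest located minimum, that is 4.5 kcal/mol higher, in electronic energy in the gas phase. Back on that second basis set, with B3LYP-D3(BJ)/def2-SVP as the reference, PBE0-D3(BJ)/def2-TZVP//B3LYP-D3(BJ)/def2-SVP gives a barrier, counted from the reactant at its lowest located minimum, that is 6.6 kcal/mol lower, in electronic energy in the gas phase. And once again on that second basis set, with B3LYP-D3(BJ)/def2-SVP as the reference, ωB97X-D/def2-TZVP//B3LYP-D3(BJ)/def2-SVP gives a barrier, counted from the reactant at its lowest located minimum, that is 1.4 kcal/mol lower, in electronic energy in the gas phase.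

Same order of levels now for the barriers themselves, with the geometry's own level in front. For this saddle point, keeping the structures of the saddle point and of the minima on both sides as B3LYP-D3(BJ)/def2-SVP gave them, the barrier in electronic energy above the reactant at its lowest located minimum in the gas phase is 16.6 kcal/mol at B3LYP-D3(BJ)/def2-SVP, 19.3 kcal/mol at B3LYP/def2-SVP, 11.5 kcal/mol at B3LYP-D3(BJ)/def2-TZVP, 21.1 kcal/mol at M06-2X/6-31G(d), 10.0 kcal/mol at PBE0-D3(BJ)/def2-TZVP and 15.2 kcal/mol at ωB97X-D/def2-TZVP.

How does the product sit against the reactant at each level? I start from a 3.2 kcal/mol reaction energy between the reactant and the product, each at its lowest located minimum, in electronic energy at B3LYP-D3(BJ)/def2-SVP in the gas phase. Next stands a 4.5 kcal/mol reaction energy between the reactant and the product, each at its lowest located minimum, in electronic energy at B3LYP/def2-SVP//B3LYP-D3(BJ)/def2-SVP in the gas phase. The second basis set brings a -8.7 kcal/mol reaction energy between the reactant and the product, each at its lowest located minimum, in electronic energy at B3LYP-D3(BJ)/def2-TZVP//B3LYP-D3(BJ)/def2-SVP in the gas phase. Then comes a 6.6 kcal/mol reaction energy between the reactant and the product, each at its lowest located minimum, in electronic energy at M06-2X/6-31G(d)//B3LYP-D3(BJ)/def2-SVP in the gas phase. My notes go on with a -10.0 kcal/mol reaction energy between the reactant and the product, each at its lowest located minimum, in electronic energy at PBE0-D3(BJ)/def2-TZVP//B3LYP-D3(BJ)/def2-SVP in the gas phase. I close with a -7.0 kcal/mol reaction energy between the reactant and the product, each at its lowest located minimum, in electronic energy at ωB97X-D/def2-TZVP//B3LYP-D3(BJ)/def2-SVP in the gas phase.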